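Read from left to right, `C[C@@H:3]1[CH:8]=[C:1](Br)[CH2:4][C:6]1=[O:7]>>C/[CH:3]=[CH:8]\[C:1](Br)=[CH2:4].[C-:6]#[O+:7]` bears its groups on or next to the atoms that react: a methyl group on C3, a bromine atom on C1, and the carbonyl oxygen O7 on C6. As drawn, from left to right, this step is a cheletropic loss of carbon monoxide from a cyclic ketone to a diene.

The reactant `C[C@@H:3]1[CH:8]=[C:1](Br)[CH2:4][C:6]1=[O:7]` has a ring of five carbon atoms. Going round it from the carbonyl carbon, C6 is bonded to C3, C3 to C8, C8 to C1, C1 to C4, and C4 back to C6. C6 carries the ketone oxygen O7 and no hydrogen. C3, one of its two ring neighbours, carries the methyl group and one hydrogen, and it is the one stereocentre drawn in the molecule. C4, its other ring neighbour, is a methylene group with two hydrogens and no other substituent. The ring double bond joins C8 and C1; C8 carries one hydrogen, and C1 carries the bromine atom. Each carbon attached to the carbonyl carbon is thus also attached to one end of the ring double bond: C3 to C8, and C4 to C1. The methyl group stands directly on one of these two carbons, whereas the bromine atom stands on the alkene carbon next to C4, two bonds from C6.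

Two bonds break: C3-C6 and C4-C6, the two ring bonds of the carbonyl carbon. No new bond forms between atoms that were apart in the reactant. C6 leaves with O7 as carbon monoxide, `[C-:6]#[O+:7]`, and C6-O7 goes from the double bond of the ketone to the triple bond drawn for that product. The four ring carbons left behind, with the methyl group and the bromine atom still in place, make up the open chain of the diene `[CH2:4]=[C:1](Br)/[CH:8]=[CH:3]\C`. In it C3-C8 rises to a double bond, C1-C4 rises to a double bond, and C8-C1 drops to a single bond. C3 ends as an alkene carbon bearing the methyl group and one hydrogen, so the stereocentre is gone. C4 ends as the methylene end of the diene. C8 and C1 are its two inner carbons, and the bromine atom stays on C1. Every hydrogen stays on the carbon that holds it in the reactant.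

How far a bond has come means the share that it has made of its change in Wiberg bond order between the path's two ends; energies are electronic, at B3LYP-D3(BJ)/def2-SVP, in the gas phase, counted from the minimum at the reactant end of the path.

56.1 kcal/mol up to the saddle point, +27.6 kcal/mol from end to end of the path.

The saddle point has C3-C6 at 2.11 Å (bond order 0.40) and C4-C6 at 2.19 Å (bond order 0.37).

At the saddle point the two breaking bonds have come 60% of their way on the mean; its class, 333 steps computed alike, has a median of 58%, with eight of ten from 56% to 60%: this step lies at the upper edge of that span, within a point of its end.

Up to a reaction energy of +28.4 kcal/mol, their median, these steps make up the less uphill half, with saddle points at a median of 57%; the other half at 58%: within a point of each other: in this class the two halves do not part; this step is of the less uphill half.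

The 87 classes computed alike, cut in three by their median reaction energies: in the most downhill third (-107.9 kcal/mol to -31.5 kcal/mol) the classes' saddle points lie at a median of 27%, in the middle third at 39%, in the third at the uphill end (-9.5 kcal/mol to +39.7 kcal/mol) at 51%; this step's class, at +28.4 kcal/mol, is of the last third; for related steps textbooks know this direction, the more downhill the earlier the saddle point, as the Hammond postulate.

In this step's class the bonds have come within 2 points of the class's median in eight of ten or more of the steps: so much to allow for on a next step of the class.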